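Let us put the step on the board and read it slowly: `[N-:6]=[N+:7]=[O:9].O=[N+]([O-])[C:3]1=[CH:1]CCCC1>>O=[N+]([O-])[C@:3]12CCCC[C@H:1]1[N:6]=[N:7][O:9]2`.

Two bonds form, O9-C3 and N6-C1. O9 is the oxygen end of the small molecule and N6 its terminal nitrogen. C3 is the alkene carbon that carries the nitro group, and C1 is the alkene carbon that carries a hydrogen. C3-C1 drops to a single bond, and O9-N7 drops to a single bond. As drawn, from left to right, this step is a 1,3-dipolar cycloaddition of nitrous oxide to an alkene. At the saddle point the reacting atoms form a ring of five atoms.

We have two open questions. How high is the barrier to closing O9-C3 and N6-C1? And how far does that number differ from one level to another? The saddle point and the minima on both sides are optimised at B3LYP-D3(BJ)/def2-SVP, and every other level is a single point on those geometries.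

For the energies, here the level is B3LYP-D3(BJ)/def2-SVP in the gas phase, energies are told in electronic energy and a barrier is measured from the separated molecules, save where something else is named. Our starting number is a barrier that comes to 27.4 kcal/mol in electronic energy above the separated molecules at B3LYP-D3(BJ)/def2-SVP in the gas phase.

Now we go through the single points, one functional after another. The calculation offers a barrier that comes to 33.4 kcal/mol in electronic energy above the separated molecules at B3LYP/def2-SVP//B3LYP-D3(BJ)/def2-SVP in the gas phase. Changing the basis set, we write down a barrier that comes to 31.7 kcal/mol in electronic energy above the separated molecules at B3LYP/6-31G(d)//B3LYP-D3(BJ)/def2-SVP in the gas phase. Back with the dispersion term, the next entry is a barrier that comes to 31.3 kcal/mol in electronic energy above the separated molecules at B3LYP-D3(BJ)/def2-TZVP//B3LYP-D3(BJ)/def2-SVP in the gas phase. Moving to the other functional, we find a barrier that comes to 31.5 kcal/mol in electronic energy above the separated molecules at ωB97X-D/def2-SVP//B3LYP-D3(BJ)/def2-SVP in the gas phase. Its second basis set brings a barrier that comes to 32.2 kcal/mol in electronic energy above the separated molecules at ωB97X-D/6-311+G(d,p)//B3LYP-D3(BJ)/def2-SVP in the gas phase.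

What about the far end of the path, where both new bonds stand? We begin with a reaction energy that comes to -5.4 kcal/mol in electronic energy between the separate, relaxed molecules of the two sides at B3LYP-D3(BJ)/def2-SVP in the gas phase. Beside it we put a reaction energy that comes to 0.2 kcal/mol in electronic energy between the separate, relaxed molecules of the two sides at B3LYP/def2-SVP//B3LYP-D3(BJ)/def2-SVP in the gas phase. The board then takes a reaction energy that comes to -3.7 kcal/mol in electronic energy between the separate, relaxed molecules of the two sides at B3LYP/6-31G(d)//B3LYP-D3(BJ)/def2-SVP in the gas phase. Another line holds a reaction energy that comes to -1.7 kcal/mol in electronic energy between the separate, relaxed molecules of the two sides at B3LYP-D3(BJ)/def2-TZVP//B3LYP-D3(BJ)/def2-SVP in the gas phase. For the remaining two entries we note a reaction energy that comes to -9.2 kcal/mol in electronic energy between the separate, relaxed molecules of the two sides at ωB97X-D/def2-SVP//B3LYP-D3(BJ)/def2-SVP in the gas phase. Last comes a reaction energy that comes to -8.9 kcal/mol in electronic energy between the separate, relaxed molecules of the two sides at ωB97X-D/6-311+G(d,p)//B3LYP-D3(BJ)/def2-SVP in the gas phase.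

Now we set the barriers beside the starting number, in the same order. We take the dispersion term on its own: at B3LYP-D3(BJ)/def2-SVP, in electronic energy, the D3(BJ) dispersion term lowers the barrier, counted from the separated molecules, by 6.0 kcal/mol. Then come the single points. In electronic energy in the gas phase, the change from B3LYP-D3(BJ)/def2-SVP to B3LYP/6-31G(d)//B3LYP-D3(BJ)/def2-SVP raises the barrier, counted from the separated molecules, by 4.3 kcal/mol. Next on the board, in electronic energy in the gas phase, the change from B3LYP-D3(BJ)/def2-SVP to B3LYP-D3(BJ)/def2-TZVP//B3LYP-D3(BJ)/def2-SVP raises the barrier, counted from the separated molecules, by 3.9 kcal/mol. With the other functional, in electronic energy in the gas phase, the change from B3LYP-D3(BJ)/def2-SVP to ωB97X-D/def2-SVP//B3LYP-D3(BJ)/def2-SVP raises the barrier, counted from the separated molecules, by 4.1 kcal/mol. And for its second basis set, in electronic energy in the gas phase, the change from B3LYP-D3(BJ)/def2-SVP to ωB97X-D/6-311+G(d,p)//B3LYP-D3(BJ)/def2-SVP raises the barrier, counted from the separated molecules, by 4.8 kcal/mol.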